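Look first at what is drawn: `C[C:6](=[CH2:9])[C:3](Cl)=[CH2:4].FC(F)[CH:1]=[O:2]>>C[C:6]1=[C:3](Cl)[CH2:4][C@H:1](C(F)F)[O:2][CH2:9]1`. What sits on the reacting atoms? C3 carries the chlorine, C6 carries a methyl group, and C4 and C9 are the two methylene ends. On the other molecule, C1 carries the difluoromethyl group and is double-bonded to O2. As drawn, from left to right, this step is a hetero-Diels-Alder reaction of a diene with a heterodienophile. Two new bonds form, C4-C1 and C9-O2, and the product is a six-membered ring holding one oxygen. C3-C6 rises to a double bond, while C4-C3, C6-C9 and C1-O2 each drop to a single bond. The saddle point is the exo one, with a ring of six reacting atoms.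

How high should the barrier be? The forecaster reasoned that the difluoromethyl group would make C1 distinctly electrophilic. It also expected the carbonyl partner to be sluggish because its carbon-oxygen double bond should be strong and its oxygen end should be a poor partner for bond formation. It expected the step to release less energy than an all-carbon case because a carbonyl pi bond should be worth more than an alkene pi bond.

So what do you find? The level is ωB97M-V/def2-TZVP//B3LYP-D3(BJ)/def2-SVP in the gas phase, the energies are given in electronic energy and a barrier is counted from the separated molecules, unless something else is named. The calculation finds a barrier of 18.6 kcal/mol above the separated molecules, in electronic energy at ωB97M-V/def2-TZVP//B3LYP-D3(BJ)/def2-SVP in the gas phase. The blind forecast of 22.0 kcal/mol for the barrier in electronic energy above the separated molecules at ωB97M-V/def2-TZVP//B3LYP-D3(BJ)/def2-SVP in the gas phase was 3.4 kcal/mol too high.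

Is that the only barrier you can quote? Zero-point energy is the vibrational energy a molecule keeps even in its lowest state. Counting it gives a barrier of 20.2 kcal/mol above the separated molecules, in electronic energy with zero-point energy at ωB97M-V/def2-TZVP//B3LYP-D3(BJ)/def2-SVP in the gas phase. Enthalpy comes next, with a barrier of 19.5 kcal/mol above the separated molecules, in enthalpy at ωB97M-V/def2-TZVP//B3LYP-D3(BJ)/def2-SVP in the gas phase. Turn to free energy and you meet a barrier of 33.7 kcal/mol above the separated molecules, in free energy (harmonic, 1 atm) at ωB97M-V/def2-TZVP//B3LYP-D3(BJ)/def2-SVP in the gas phase. Treat the low modes differently and you have a barrier of 33.9 kcal/mol above the separated molecules, in free energy (low modes after Grimme, 1 atm) at ωB97M-V/def2-TZVP//B3LYP-D3(BJ)/def2-SVP in the gas phase. What about the standard state? The harmonic treatment then gives a barrier of 31.8 kcal/mol above the separated molecules, in free energy (harmonic, 1 M) at ωB97M-V/def2-TZVP//B3LYP-D3(BJ)/def2-SVP in the gas phase. The Grimme treatment gives a barrier of 32.0 kcal/mol above the separated molecules, in free energy (low modes after Grimme, 1 M) at ωB97M-V/def2-TZVP//B3LYP-D3(BJ)/def2-SVP in the gas phase.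

Now keep the geometries and vary the method. The barrier in electronic energy above the separated molecules in the gas phase, always with the saddle point and the minima on both sides as optimised at B3LYP-D3(BJ)/def2-SVP, comes to 11.3 kcal/mol at B3LYP-D3(BJ)/def2-SVP, 17.5 kcal/mol at B3LYP/6-31G(d), 13.4 kcal/mol at PBE0-D3(BJ)/def2-TZVP, 19.9 kcal/mol at ωB97X-D/def2-TZVP and 18.6 kcal/mol at ωB97M-V/def2-TZVP. Start from the method of the geometry. Going from B3LYP-D3(BJ)/def2-SVP to B3LYP/6-31G(d)//B3LYP-D3(BJ)/def2-SVP, in electronic energy in the gas phase, raises the barrier, counted from the separated molecules, by 6.2 kcal/mol. By the same comparison, going from B3LYP-D3(BJ)/def2-SVP to PBE0-D3(BJ)/def2-TZVP//B3LYP-D3(BJ)/def2-SVP, in electronic energy in the gas phase, raises the barrier, counted from the separated molecules, by 2.1 kcal/mol. Finally, going from B3LYP-D3(BJ)/def2-SVP to ωB97X-D/def2-TZVP//B3LYP-D3(BJ)/def2-SVP, in electronic energy in the gas phase, raises the barrier, counted from the separated molecules, by 8.6 kcal/mol.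

And the surroundings? At B3LYP-D3(BJ)/def2-SVP, in electronic energy, a conductor-like polarizable continuum model of toluene in place of the gas phase moves the barrier, counted from the separated molecules, by 0.4 kcal/mol: the two values count as about the same. With the other model of that solvent, at B3LYP-D3(BJ)/def2-SVP, in electronic energy, the SMD (solvation model based on density) continuum model of toluene in place of the gas phase moves the barrier, counted from the separated molecules, by 0.1 kcal/mol: the two values count as about the same. The second solvent comes next, and at B3LYP-D3(BJ)/def2-SVP, in electronic energy, a conductor-like polarizable continuum model of acetonitrile in place of the gas phase moves the barrier, counted from the separated molecules, by 0.8 kcal/mol: the two values count as about the same. Once more with the other model, at B3LYP-D3(BJ)/def2-SVP, in electronic energy, the SMD (solvation model based on density) continuum model of acetonitrile in place of the gas phase moves the barrier, counted from the separated molecules, by 0.3 kcal/mol: the two values count as about the same.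

Where does the step lead? The step has a reaction energy of -32.5 kcal/mol between the minima at the two ends of the path, in electronic energy at ωB97M-V/def2-TZVP//B3LYP-D3(BJ)/def2-SVP in the gas phase. The path also has a reaction energy of -31.4 kcal/mol between the minima at the two ends of the path, in electronic energy at B3LYP-D3(BJ)/def2-SVP in the gas phase. The two sides show a reaction energy of -36.1 kcal/mol between the separate, relaxed molecules of the two sides, in electronic energy at ωB97M-V/def2-TZVP//B3LYP-D3(BJ)/def2-SVP in the gas phase. The blind forecast of -21.0 kcal/mol for the reaction energy in electronic energy between the separate, relaxed molecules of the two sides at ωB97M-V/def2-TZVP//B3LYP-D3(BJ)/def2-SVP in the gas phase was 15.1 kcal/mol too high.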